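Notes to self on the ring closure of `N/[N:5]=[C:1](N)/[CH:4]=[CH:3]\N` to `N[N:5]1[C:1]2(N)[CH:4]1[CH:3]2N`.

Start with what hangs where. C1 carries an amino group and is double-bonded to N5, and N5 itself bears a second amino group. C1 is also singly bonded to C4, which has one hydrogen and is double-bonded to C3. C3 has one hydrogen and an amino group of its own. So the reacting skeleton is a chain of four atoms, N5, C1, C4, C3, with two double bonds separated by a single bond, and three amino groups spread along it.

Now the bookkeeping of bonds. C1-C3 forms and C4-N5 forms. C4-C3 drops to a single bond, and C1-N5 drops to a single bond. In the product the bond between C1 and C4 is shared by two three-membered rings, one holding N5 and one holding C3. At the saddle point the reacting atoms form a ring of four atoms.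

The saddle point and the minima on both sides were optimised at B3LYP-D3(BJ)/def2-SVP; the other levels are single points on those geometries.

Questions to carry forward. How high is the climb from the open chain to this saddle point? How much does the number move when the level changes? Which way does it move for each of the other levels?

Convention before any energy: what follows is electronic energy at B3LYP-D3(BJ)/def2-SVP in the gas phase wherever nothing else is named, with each barrier counted from the minimum at the reactant end of the path.

Barriers in turn, same functional family before the other functional. At the geometry's own level the calculation gives a barrier of 92.8 kcal/mol in electronic energy above the minimum at the reactant end of the path at B3LYP-D3(BJ)/def2-SVP in the gas phase. For the next level the calculation gives a barrier of 93.0 kcal/mol in electronic energy above the minimum at the reactant end of the path at B3LYP/def2-SVP//B3LYP-D3(BJ)/def2-SVP in the gas phase. For the remaining level the calculation gives a barrier of 89.2 kcal/mol in electronic energy above the minimum at the reactant end of the path at M06-2X/def2-TZVP//B3LYP-D3(BJ)/def2-SVP in the gas phase.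

Reaction energies, same order. The calculation gives a reaction energy of 72.8 kcal/mol in electronic energy between the minima at the two ends of the path at B3LYP-D3(BJ)/def2-SVP in the gas phase. Next it gives a reaction energy of 72.2 kcal/mol in electronic energy between the minima at the two ends of the path at B3LYP/def2-SVP//B3LYP-D3(BJ)/def2-SVP in the gas phase. The remaining one comes out as a reaction energy of 62.3 kcal/mol in electronic energy between the minima at the two ends of the path at M06-2X/def2-TZVP//B3LYP-D3(BJ)/def2-SVP in the gas phase.

Now the shifts of the barrier against the geometry's own level. According to the calculation, going from B3LYP-D3(BJ)/def2-SVP to B3LYP/def2-SVP//B3LYP-D3(BJ)/def2-SVP, in electronic energy in the gas phase, moves the barrier, counted from the minimum at the reactant end of the path, by 0.2 kcal/mol, which counts as about the same. According to the calculation, going from B3LYP-D3(BJ)/def2-SVP to M06-2X/def2-TZVP//B3LYP-D3(BJ)/def2-SVP, in electronic energy in the gas phase, lowers the barrier, counted from the minimum at the reactant end of the path, by 3.6 kcal/mol.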